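A: Here is the whole step: `C[Si](C)(C)[C:5](=[CH2:8])[CH2:9][O:7][S@@:6](C)=O>>C[Si](C)(C)[C:5]([CH2:8][S@:6](C)(=O)=[O:7])=[CH2:9]`. The forecaster's first thought on seeing it was that sulfur would reach over to C8 while the bond from C9 to O7 would give way. As drawn, from left to right, this step is a [2,3] rearrangement of an allyl sulfinate to an allyl sulfone.

B: Keep to the drawing for a moment. What changes there?

A: C8-S6 forms and C9-O7 breaks. C5-C9 and O7-S6 rise to double bonds and C8-C5 drops to a single bond. O7 stays bonded to S6, and C5 carries the trimethylsilyl group.

B: How did the forecaster get from that drawing to a barrier?

A: It reasoned that electrons would flow around a ring of five atoms in one shift. The forecaster thought this shift geometrically easy, since sulfur would only need to fold over toward C8. The silyl group should have little effect on the barrier, since it would stand on the central carbon and stabilise neither end. The forecaster reasoned that the lone pair on sulfur would be nucleophilic and that the carbon-oxygen bond would offer a reasonable leaving group. Some ion-pair character should then lower the barrier relative to a purely covalent shift, but the forecaster judged that a real climb would remain. From that the forecaster inferred a definite figure for the barrier.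

B: And what did it want from the transition state?

A: The forecaster pictured a new bond that would still be long and a breaking bond that would be clearly stretched. It reasoned that both would stand near the midpoint of their changes, which would make the transition state central.

B: Now the calculation. What about the forming bond?

A: As a reference, the calculation has C8-S6 measuring 1.83 Å at the product end of the path. The optimised structure has C8-S6 measuring 2.52 Å at the transition state. The forecast of 2.50 Å for C8-S6 came out 0.02 Å too short, which counts as a hit.

B: And the bond that breaks?

A: Its reference is C9-O7 measuring 1.44 Å at the reactant end of the path. The stretched bond appears as C9-O7 measuring 2.10 Å at the transition state. The forecast of 2.00 Å for C9-O7 came out 0.10 Å too short, which counts as a hit.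

B: How high is the climb to that structure?

A: Barriers are counted from the minimum at the reactant end of the path; unless something else is named they are given in electronic energy, in the gas phase, at M06-2X/def2-TZVP//B3LYP-D3(BJ)/def2-SVP. The calculation gives a barrier in electronic energy above the minimum at the reactant end of the path at M06-2X/def2-TZVP//B3LYP-D3(BJ)/def2-SVP in the gas phase that comes to 35.9 kcal/mol. The blind forecast of 27.0 kcal/mol for the barrier in electronic energy above the minimum at the reactant end of the path at M06-2X/def2-TZVP//B3LYP-D3(BJ)/def2-SVP in the gas phase came out 8.9 kcal/mol too low.

B: And the balance between the two ends?

A: That balance is a -9.3 kcal/mol reaction energy in electronic energy between the minima at the two ends of the path at M06-2X/def2-TZVP//B3LYP-D3(BJ)/def2-SVP in the gas phase.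

B: How far have the bonds come at the saddle point?

A: Bond orders are Wiberg bond orders in the IAO basis and charges are IAO charges, at B3LYP-D3(BJ)/def2-SVP. The forming bond has a bond order of 0.23 for C8-S6 at the transition state, and the breaking bond has a bond order of 0.34 for C9-O7. Elsewhere in the ring stand a bond order of 1.43 for C5-C9, a bond order of 1.02 for O7-S6 and a bond order of 1.47 for C8-C5. C8-S6 stands at 30% of its change in bond order, and C9-O7 stands at 64% of its change in bond order. Against the forecaster's guess that both would stand near the midpoint, C8-S6 falls short of it and C9-O7 has gone past it. The two forming and breaking bonds have made 47% of their change in bond order on average. The computed structure also has a synchronicity of 0.64 at the transition state.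

B: What do the two atoms of the retained sulfur-oxygen link carry?

A: O7 shows a charge of -0.57 e on O7 at the reactant end of the path and a charge of -0.77 e on O7 at the transition state. S6 shows a charge of 1.24 e on S6 at the reactant end of the path and a charge of 1.44 e on S6 at the transition state.

B: In what sequence do the two main bonds move?

A: Along the path the bonds change in one stage. Along the path C9-O7 changes before C8-S6. At the transition state, C8-S6 is less advanced than C9-O7.

B: Where does that leave the saddle point on the path?

A: The blind forecast that the transition state would be central holds: the saddle point is central.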